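The groups at the reacting atoms can be read from the drawing: `FC(F)(F)/[CH:9]=[CH:1]/[CH:8]=[CH2:7].Clc1ccccc1[CH:6]=[O:5]>>FC(F)(F)[C@@H:9]1[CH:1]=[CH:8][CH2:7][O:5][C@H:6]1c1ccccc1Cl`. The trifluoromethyl group stands on C9, one end of the chain C9, C1, C8, C7. The other end, C7, is a bare methylene end. C6 is the aldehyde carbon, bonded to O5 and to a benzene ring that has a chlorine next to the point of attachment.

C9-C6 forms and C7-O5 forms. C6-O5 drops to a single bond. C1-C8 rises to a double bond. C9-C1 and C8-C7 drop to single bonds. The product ring holds six atoms: C9, C1, C8, C7, O5 and C6.

As drawn, from left to right, this step is a hetero-Diels-Alder reaction of a diene with a heterodienophile.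

What should the structures lead one to expect? The forecaster reasoned that the pairing was poorly matched. It thought an aldehyde carbonyl would be a weak partner and that the trifluoromethyl group would drain electron density from the diene. The forecaster expected a barrier above that of an all-carbon case, with no acid to activate the carbonyl. It reasoned that the step would give up a strong carbonyl pi bond and the conjugation of the aldehyde with its ring. It expected the step to release less energy than an all-carbon case would.

How high is the barrier? Unless something else is named, barriers are counted from the separated molecules and given in electronic energy, in the gas phase, at ωB97M-V/def2-TZVP//B3LYP-D3(BJ)/def2-SVP. The calculation places the saddle point at a barrier of 27.5 kcal/mol at ωB97M-V/def2-TZVP//B3LYP-D3(BJ)/def2-SVP in the gas phase, in electronic energy, above the separated molecules. The blind forecast of 34.0 kcal/mol for the barrier in electronic energy above the separated molecules at ωB97M-V/def2-TZVP//B3LYP-D3(BJ)/def2-SVP in the gas phase was 6.5 kcal/mol too high.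

Which kind of energy is meant? Zero-point energy is the vibrational energy that a molecule keeps even at absolute zero. The first correction brings a barrier of 29.0 kcal/mol at ωB97M-V/def2-TZVP//B3LYP-D3(BJ)/def2-SVP in the gas phase, in electronic energy with zero-point energy, above the separated molecules. Next comes a barrier of 28.2 kcal/mol at ωB97M-V/def2-TZVP//B3LYP-D3(BJ)/def2-SVP in the gas phase, in enthalpy, above the separated molecules. Free energy brings a barrier of 43.2 kcal/mol at ωB97M-V/def2-TZVP//B3LYP-D3(BJ)/def2-SVP in the gas phase, in free energy (harmonic, 1 atm), above the separated molecules. The treatment of the low modes gives a barrier of 44.2 kcal/mol at ωB97M-V/def2-TZVP//B3LYP-D3(BJ)/def2-SVP in the gas phase, in free energy (low modes after Grimme, 1 atm), above the separated molecules. A change of standard state leads to a barrier of 41.3 kcal/mol at ωB97M-V/def2-TZVP//B3LYP-D3(BJ)/def2-SVP in the gas phase, in free energy (harmonic, 1 M), above the separated molecules. With low modes and standard state both changed, the figure is a barrier of 42.3 kcal/mol at ωB97M-V/def2-TZVP//B3LYP-D3(BJ)/def2-SVP in the gas phase, in free energy (low modes after Grimme, 1 M), above the separated molecules.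

What do other levels give on the same geometries? Keeping the structures of the saddle point and of the minima on both sides as B3LYP-D3(BJ)/def2-SVP gave them, the barrier in electronic energy above the separated molecules in the gas phase is 21.1 kcal/mol at B3LYP-D3(BJ)/def2-SVP, 26.5 kcal/mol at B3LYP-D3(BJ)/def2-TZVP, 19.8 kcal/mol at PBE0-D3(BJ)/def2-SVP and 27.5 kcal/mol at ωB97M-V/def2-TZVP. The basis set is one thing to vary: set against B3LYP-D3(BJ)/def2-SVP, B3LYP-D3(BJ)/def2-TZVP//B3LYP-D3(BJ)/def2-SVP raises the barrier, counted from the separated molecules, by 5.4 kcal/mol; both barriers are in electronic energy in the gas phase. The functional is another: set against B3LYP-D3(BJ)/def2-SVP, PBE0-D3(BJ)/def2-SVP//B3LYP-D3(BJ)/def2-SVP lowers the barrier, counted from the separated molecules, by 1.3 kcal/mol; both barriers are in electronic energy in the gas phase.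

The medium comes last. Going from the gas phase to a conductor-like polarizable continuum model of acetonitrile at B3LYP-D3(BJ)/def2-SVP, in electronic energy, raises the barrier, counted from the separated molecules, by 1.3 kcal/mol. For the other solvent, going from the gas phase to a conductor-like polarizable continuum model of toluene at B3LYP-D3(BJ)/def2-SVP, in electronic energy, moves the barrier, counted from the separated molecules, by 0.7 kcal/mol: the two values count as about the same. Going from the gas phase to the SMD (solvation model based on density) continuum model of toluene at B3LYP-D3(BJ)/def2-SVP, in electronic energy, raises the barrier, counted from the separated molecules, by 1.3 kcal/mol.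

Where does the step lead? The step shows a reaction energy of -20.0 kcal/mol at B3LYP-D3(BJ)/def2-SVP in the gas phase, in electronic energy, between the minima at the two ends of the path. It also shows a reaction energy of -23.7 kcal/mol at ωB97M-V/def2-TZVP//B3LYP-D3(BJ)/def2-SVP in the gas phase, in electronic energy, between the minima at the two ends of the path. The two sides have a reaction energy of -25.3 kcal/mol at ωB97M-V/def2-TZVP//B3LYP-D3(BJ)/def2-SVP in the gas phase, in electronic energy, between the separate, relaxed molecules of the two sides. The blind forecast of -18.0 kcal/mol for the reaction energy in electronic energy between the separate, relaxed molecules of the two sides at ωB97M-V/def2-TZVP//B3LYP-D3(BJ)/def2-SVP in the gas phase was 7.3 kcal/mol too high.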